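`C[C@@:8]1(Oc2ccccc2)[CH:7]=[CH:3][CH2:6]1>>C/[C:8](Oc1ccccc1)=[CH:7]\[CH:3]=[CH2:6]`

`CC(C)(C)O[C@:8]1(C)[CH:7]=[CH:3][CH2:6]1>>CC(C)(C)O/[C:8](C)=[CH:7]/[CH:3]=[CH2:6]`

As drawn, from left to right, either reaction is an electrocyclic ring opening of a cyclobutene.

In both the phenoxy member and the tert-butoxy member, the reacting core is the same: a four-membered carbon ring with one double bond inside it. The ring runs C8, C7, C3, C6 and closes through C8-C6. C7 and C3 are the two alkene carbons, each bearing one hydrogen, and C6 is a methylene carbon. C8 bears a methyl group and an ether oxygen in both reactants. In each reaction, C8-C6 breaks and the ring opens; no pair of atoms that stood apart in the reactant becomes bonded. C8-C7 rises to a double bond, C3-C6 rises to a double bond, and C7-C3 drops to a single bond. The one group that is changed sits directly on C8, an end of the bond that breaks. In the phenoxy member it is a phenoxy group, whose oxygen joins C8 to a benzene ring. In the tert-butoxy member it is a tert-butoxy group, whose oxygen joins C8 to a carbon bearing three methyl groups. Each product is an open-chain conjugated diene with a terminal methylene at C6, and C8 still bears the methyl group and the ether oxygen.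

The numbers compared are barriers at B3LYP-D3(BJ)/def2-SVP in the gas phase; which barrier is the lower is said only for gaps over 1.0 kcal/mol; the zero of both barriers is the reactant at its lowest located minimum; both kinds of energy are computed on one set of geometries, optimised at B3LYP-D3(BJ)/def2-SVP, with the harmonic frequencies from there; for the free energies every molecule counts as an ideal gas at 1 atm and 298.15 K. In electronic energy the calculation gives 28.0 kcal/mol for the phenoxy member and 24.6 kcal/mol for the tert-butoxy member, a gap of 3.4 kcal/mol with the tert-butoxy member as the lower. In free energy the barrier is 26.3 kcal/mol for the phenoxy member and 23.1 kcal/mol for the tert-butoxy member: the tert-butoxy member has the lower barrier, by 3.2 kcal/mol. The barriers move by -1.7 kcal/mol for the phenoxy member and by -1.5 kcal/mol for the tert-butoxy member between electronic energy and free energy: the gap (the tert-butoxy member's barrier less the phenoxy member's) goes from -3.4 kcal/mol to -3.2 kcal/mol and so moves by 0.2 kcal/mol. Across 177 counted pairs of 120 reactions in this class, by size, the median move is 1.7 kcal/mol for a barrier and 0.4 kcal/mol for a gap, and eight gaps of ten move by 0.7 kcal/mol or less; 110 of the pairs have a gap that is called in electronic energy: in free energy the order is kept in 100 of these, turned round in none and too close to call in 10; the count takes in this pair too. Turning to a further pair of the class, the gap in electronic energy carries over to free energy as it is, within 0.7 kcal/mol in eight cases of ten; a barrier by itself moves by 1.7 kcal/mol in the median, at least twice as far as a gap (0.4 kcal/mol); how true the harmonic treatment is lies outside these numbers. This pair's own move of the gap, 0.2 kcal/mol, lies within the 0.7 kcal/mol that covers eight cases of ten; the order of the two holds, with the tert-butoxy member the lower in electronic energy as in free energy.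

How often such an estimate holds was counted on some computed cases of the class; for further cases it may hold less often.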